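`CC(C)O/[CH:1]=[CH:8]\[CH2:5][O:2][C:7]#[N:6]>>CC(C)O[C@@H:1]([CH:8]=[CH2:5])[N:6]=[C:7]=[O:2]`

`CO/[CH:1]=[CH:8]\[CH2:5][O:2][C:7]#[N:6]>>CO[C@@H:1]([CH:8]=[CH2:5])[N:6]=[C:7]=[O:2]`

The two reactions shown share their class: either one, taken from left to right as drawn, is a [3,3]-sigmatropic rearrangement of an allylic cyanate or thiocyanate to an isocyanate or isothiocyanate.

The isopropoxy member and the methoxy member share one chain of six labelled atoms, C1, C8, C5, O2, C7 and N6, and the bonds that differ between their two sides are the same in both. On the left-hand side stands an allylic cyanate: C1 and C8 are joined by a double bond, C5 is a methylene carbon bonded to C8 and to O2, and O2 carries C7, which is triply bonded to N6. On the right-hand side stands an isocyanate whose nitrogen and a vinyl group of C8 and C5 are both bonded to C1, a stereocentre as drawn. N6-C1 forms and O2-C5 breaks. C5-C8 rises to a double bond, and C8-C1 drops to a single bond. C7-O2 rises to a double bond, and N6-C7, triple on the left-hand side, is double on the right-hand side. The changed group is the isopropoxy group in the isopropoxy member and the methoxy group in the methoxy member. On both sides it is bonded through its oxygen directly to C1, one of the atoms whose bonds change.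

The same structures, those optimised at B3LYP-D3(BJ)/def2-SVP, are used at both levels; the four reaction energies are electronic energies, computed for the gas phase; right-hand side less left-hand side, taken between the reactant and the product, each at its lowest located minimum: that is either member's reaction energy; reaction energies are ranked with their signs, the more negative being the lower, and not ranked at 1.0 kcal/mol or less apart.

At M06-2X/def2-TZVP the isopropoxy member shows a reaction energy of -21.4 kcal/mol, the methoxy member one of -23.1 kcal/mol; the difference comes to 1.7 kcal/mol, and the lower value belongs to the methoxy member.

The isopropoxy member's reaction energy at ωB97M-V/def2-TZVP amounts to -23.0 kcal/mol, the methoxy member's to -24.7 kcal/mol: a difference of 1.7 kcal/mol, and the methoxy member lies lower.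

The difference, the methoxy member's reaction energy less the isopropoxy member's, is itself a reaction energy: that of a formal exchange, the methoxy member's reaction run forwards and the isopropoxy member's run backwards.

As the level changes, the isopropoxy member's reaction energy shifts by -1.6 kcal/mol, the methoxy member's by -1.6 kcal/mol; the difference is -1.7 kcal/mol both times: unchanged to the tenth.

For 212 counted pairs from 155 reactions of the class, the median sizes are 1.6 kcal/mol for the shift of a reaction energy and 0.4 kcal/mol for the change of a difference; in eight pairs out of ten the change stays at 0.7 kcal/mol or less; of 150 pairs with a lower member at M06-2X/def2-TZVP, that member is still the lower at ωB97M-V/def2-TZVP in 143, the other one in none, and the call is too close in 7; the pairs counted for the class include this pair.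

If a pair is a new one of this class, carry the difference at M06-2X/def2-TZVP over unchanged; eight times out of ten the difference at ωB97M-V/def2-TZVP lies within 0.7 kcal/mol of that; the ranking is kept in 143 of 150 ranked pairs; one reaction energy alone shifts by 1.6 kcal/mol in the median, at least double the 0.4 kcal/mol of a difference; whether either level is right in itself, these counts do not say.

The rule holds exactly here: the difference is the same to the tenth at both settings; the ranking is the same both times: the methoxy member lies lower at M06-2X/def2-TZVP and at ωB97M-V/def2-TZVP.

How often such an estimate holds was counted on some computed cases of the class; for further cases it may hold less often.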